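What the forecaster could see was the pair of drawn structures, the list of bonds that change, and the level and medium at which an answer was wanted; what it could not see was any number of the calculation. The reaction as drawn is `Fc1cccc([C:4]#[N+:7][O-:2])c1.C[C:5](F)=[CH2:6]>>C[C@:5]1(F)[O:2][N:7]=[C:4](c2cccc(F)c2)[CH2:6]1`. To fix the names, partner A is `[O-:2][N+:7]#[C:4]c1cccc(F)c1`, which bears O2, C4 and N7, and partner B is `[CH2:6]=[C:5](C)F`, which bears C5 and C6. In partner A the carbon C4 carries the fluorinated phenyl ring and is joined to N7, which in turn carries the formally negative O2. In partner B the carbon C5 carries a methyl group and a fluorine, and C6 is a methylene end. Two new bonds are needed to reach the product `C[C@@:5]1(F)[CH2:6][C:4](c2cccc(F)c2)=[N:7][O:2]1`: C4-C6 forms and O2-C5 forms. They join the two molecules into a ring of five atoms made up of O2, N7, C4, C6 and C5.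

From these structures the forecaster reasoned that the addition would run in one step with the two new bonds unequally developed. It reasoned that the carbon-carbon contact reaches an open methylene end and should be the more advanced one. The carbon-oxygen contact was thought to be the weaker bond, directed at a carbon that already bears a methyl group and a fluorine, and the forecaster expected it to remain the longer of the two. On the barrier, the forecaster argued that the conjugated aryl group should stabilise the dipole somewhat and add to the height, and that the two substituents on one alkene carbon should add a further cost. It thought that the fluorine on the alkene would help the attack of oxygen at the carbon that bears it. The forecaster concluded that the height should be one typical of this kind of cycloaddition, somewhat elevated. The forecaster pictured two bonds still long and two fragments only slightly distorted, and it expected a strong release of energy from the trade of two pi bonds for two sigma bonds in a ring. The saddle point should therefore, in the forecaster's view, lie early.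

The geometry comes before any energy. At the optimised saddle point, where the reacting atoms form a ring of five atoms, the carbon-carbon contact appears as C4-C6 at 2.23 Å at the transition state. On this distance, the forecast of 2.18 Å for C4-C6 came out 0.05 Å too short, which counts as a hit. The end point of the same contact is C4-C6 at 1.51 Å at the product end of the path. The second contact is found as O2-C5 at 2.41 Å at the transition state. The forecast of 2.45 Å for O2-C5 came out 0.04 Å too long, which counts as a hit. In the ring as finally closed, the calculation has O2-C5 at 1.42 Å at the product end of the path.

The height of the saddle point is the next question, and it needs a convention: unless something else is named, an energy here is an electronic energy at ωB97M-V/def2-TZVP on geometries from B3LYP-D3(BJ)/def2-SVP in the gas phase, and a barrier is counted from the separated molecules. The geometry level itself yields a barrier of 9.3 kcal/mol in electronic energy above the separated molecules at B3LYP-D3(BJ)/def2-SVP in the gas phase. That figure can be taken apart into the cost of deforming each molecule and what they recover on meeting: the 18.0 kcal/mol of electronic energy to distort partner A, the 4.7 kcal/mol of electronic energy to distort partner B and the electronic interaction energy of -13.4 kcal/mol between them add up to the barrier of 9.3 kcal/mol in electronic energy above the separated molecules at B3LYP-D3(BJ)/def2-SVP in the gas phase. With the single-point refinement the computed result is a barrier of 14.3 kcal/mol in electronic energy above the separated molecules at ωB97M-V/def2-TZVP//B3LYP-D3(BJ)/def2-SVP in the gas phase. As to that quantity, the blind forecast of 13.5 kcal/mol for the barrier in electronic energy above the separated molecules at ωB97M-V/def2-TZVP//B3LYP-D3(BJ)/def2-SVP in the gas phase came out 0.8 kcal/mol too low, which counts as a hit. The whole step ends with a reaction energy in electronic energy between the separate, relaxed molecules of the two sides at ωB97M-V/def2-TZVP//B3LYP-D3(BJ)/def2-SVP in the gas phase that comes to -58.3 kcal/mol.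

What remains is where on the path the saddle point stands, and this is read from bond orders; by bond order is meant the Wiberg bond order in the IAO basis, by charge the IAO charge, at B3LYP-D3(BJ)/def2-SVP. For the individual bonds, C4-C6 has covered 29% of the way to its product bond order at the transition state, and O2-C5 has covered 18% of the way to its product bond order. The bonds inside the two molecules that give up order appear as C4-N7 with a bond order of 2.06, C6-C5 with a bond order of 1.60 and O2-N7 with a bond order of 1.41. Over the pair of new bonds, the two forming bonds have made 23% of their change in bond order on average. Regarding the position of the saddle point, the blind forecast that the transition state would be early holds: the transition state is early.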